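`C/[N:8]=[N+:2](\C)[N-:6]C1CC1.C[C:4]#[C:5]Br>>C[N:8]1[N:2](C)[N:6](C2CC2)[C:4](C)=[C:5]1Br`

`CC(=O)[N-:6]/[N+:2](C)=[N:8]/C.C[C:4]#[C:5]Br>>CC(=O)[N:6]1[N:2](C)[N:8](C)[C:5](Br)=[C:4]1C`

Taken from left to right as drawn, the one reaction is a 1,3-dipolar cycloaddition of an azimine to an alkyne and so is the other.

The cyclopropyl member and the acetyl member differ in a single group, the one on N6: a cyclopropyl group in the cyclopropyl member, an acetyl group in the acetyl member. On the left-hand side of each reaction stand two molecules. One is the azimine, a chain of three nitrogen atoms, N8, N2 and N6, with a formal positive charge on N2 and a formal negative charge on N6. The other is the alkyne, with a methyl group on C4 and bromine on C5. On the right-hand side stands one molecule, with a ring of five atoms: N8, N2, N6, C4 and C5. Two bonds are new there, N8-C5 and N6-C4, and no bond is gone. The N8-N2 double bond drops to a single bond. The C5-C4 triple bond is a double bond on the right-hand side, and the formal charges are absent there. The varied group stands directly on N6, one of the atoms whose bonds change: on the left-hand side at the charged end of the chain, on the right-hand side on the ring nitrogen bonded to C4. In the cyclopropyl member a ring carbon is bonded to N6; in the acetyl member, the carbonyl carbon.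

Both reaction energies are defined alike: the difference between the separate, relaxed molecules of the two sides, with the left-hand side subtracted; two reaction energies within 1.0 kcal/mol of each other are too close to call; otherwise the more negative one is named as the lower; the same structures, those optimised at B3LYP-D3(BJ)/def2-SVP, are used at both levels; only the level changes; the reaction energies stay electronic and in the gas phase.

At B3LYP-D3(BJ)/def2-SVP the cyclopropyl member shows a reaction energy of -72.4 kcal/mol, the acetyl member one of -70.6 kcal/mol; the two differ by 1.8 kcal/mol, with the cyclopropyl member the lower.

For the reaction energy at B3LYP-D3(BJ)/def2-TZVP the calculation returns -63.7 kcal/mol for the cyclopropyl member and -61.0 kcal/mol for the acetyl member: the cyclopropyl member is lower in reaction energy by 2.7 kcal/mol.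

The difference, the acetyl member's reaction energy less the cyclopropyl member's, is what a formal exchange would cost or give: the acetyl member's reaction forwards together with the cyclopropyl member's backwards.

The cyclopropyl member's reaction energy shifts by +8.7 kcal/mol between B3LYP-D3(BJ)/def2-SVP and B3LYP-D3(BJ)/def2-TZVP; the acetyl member's shifts by +9.6 kcal/mol; the difference was +1.8 kcal/mol and becomes +2.7 kcal/mol: a change of 0.9 kcal/mol.

Within the class (570 counted pairs from 377 reactions), one reaction energy shifts by 9.5 kcal/mol and a pair's difference by 1.1 kcal/mol (median sizes); in eight pairs out of ten the difference changes by 1.8 kcal/mol at most; 447 pairs can be ranked at B3LYP-D3(BJ)/def2-SVP, and at B3LYP-D3(BJ)/def2-TZVP the ranking is unchanged in 411, reversed in none and lost, as too close, in 36; that count includes this pair.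

Looking ahead to the next pair of this class, no correction is applied: the difference at B3LYP-D3(BJ)/def2-SVP is taken over at B3LYP-D3(BJ)/def2-TZVP, and eight times out of ten that misses by 1.8 kcal/mol or less; the ranking is kept in 411 of 447 ranked pairs; one reaction energy alone shifts by 9.5 kcal/mol in the median, at least double the 1.1 kcal/mol of a difference; the accuracy of either level is not what these counts test.

Carried over unchanged, this pair's difference would be off by 0.9 kcal/mol, within the 1.8 kcal/mol allowed; and the cyclopropyl member keeps the lower reaction energy from B3LYP-D3(BJ)/def2-SVP to B3LYP-D3(BJ)/def2-TZVP.

How often such an estimate holds was counted on some computed cases of the class; for further cases it may hold less often.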